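In `CC(=O)/[CH:6]=[CH:2]/[CH:7]=[CH2:4].COCC[CH:1]=[O:3]>>COCC[C@@H:1]1[C@H:6](C(C)=O)[CH:2]=[CH:7][CH2:4][O:3]1` I have to make two bonds, C6-C1 and C4-O3. C1 and O3 are the carbonyl carbon and oxygen of the aldehyde `COCC[CH:1]=[O:3]`. C6 and C4 are the ends of the diene `[CH2:4]=[CH:7]/[CH:2]=[CH:6]/C(C)=O`. C6-C2 drops to a single bond. C7-C4 drops to a single bond. C1-O3 drops to a single bond. C2-C7 rises to a double bond. The step drawn here, read from left to right, is a hetero-Diels-Alder reaction of a diene with a heterodienophile. The transition state is endo, with the acetyl carbonyl group s-cis to the C6-C2 double bond, and at the saddle point the reacting atoms form a ring of six atoms. The calculation optimised the saddle point and the minima on both sides at B3LYP-D3(BJ)/def2-SVP. Every other level is a single point on those geometries. I fix my terms now: the level is B3LYP-D3(BJ)/def2-SVP in the gas phase, the energies are given in electronic energy and a barrier is counted from the separated molecules, unless something else is named. Two questions are open. What does each other level do to the barrier? And how high is the barrier at each level?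

I take the shifts first, level by level. I start with the dispersion term: at B3LYP-D3(BJ)/def2-SVP, in electronic energy, the D3(BJ) dispersion term lowers the barrier, counted from the separated molecules, by 9.8 kcal/mol. Next comes a level with another basis set. Set against B3LYP-D3(BJ)/def2-SVP, B3LYP/6-31G(d)//B3LYP-D3(BJ)/def2-SVP raises the barrier, counted from the separated molecules, by 8.9 kcal/mol (this shift includes the effect of dropping the dispersion correction); both barriers are in electronic energy in the gas phase. Now I go to another functional on the basis set of the geometry's own level. Set against B3LYP-D3(BJ)/def2-SVP, ωB97X-D/def2-SVP//B3LYP-D3(BJ)/def2-SVP raises the barrier, counted from the separated molecules, by 3.4 kcal/mol; both barriers are in electronic energy in the gas phase. Two levels remain, each with its own functional and basis set. Set against B3LYP-D3(BJ)/def2-SVP, M06-2X/6-311+G(d,p)//B3LYP-D3(BJ)/def2-SVP raises the barrier, counted from the separated molecules, by 3.3 kcal/mol; both barriers are in electronic energy in the gas phase. The last one I take is this: set against B3LYP-D3(BJ)/def2-SVP, ωB97M-V/def2-TZVP//B3LYP-D3(BJ)/def2-SVP raises the barrier, counted from the separated molecules, by 4.9 kcal/mol; both barriers are in electronic energy in the gas phase.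

Now the barriers themselves, in the same order. I begin with a barrier that comes to 21.2 kcal/mol above the separated molecules, in electronic energy at B3LYP-D3(BJ)/def2-SVP in the gas phase. Next stands a barrier that comes to 31.0 kcal/mol above the separated molecules, in electronic energy at B3LYP/def2-SVP//B3LYP-D3(BJ)/def2-SVP in the gas phase. Then I write down a barrier that comes to 30.1 kcal/mol above the separated molecules, in electronic energy at B3LYP/6-31G(d)//B3LYP-D3(BJ)/def2-SVP in the gas phase. The calculation then has a barrier that comes to 24.6 kcal/mol above the separated molecules, in electronic energy at ωB97X-D/def2-SVP//B3LYP-D3(BJ)/def2-SVP in the gas phase. After that comes a barrier that comes to 24.5 kcal/mol above the separated molecules, in electronic energy at M06-2X/6-311+G(d,p)//B3LYP-D3(BJ)/def2-SVP in the gas phase. I close this list with a barrier that comes to 26.1 kcal/mol above the separated molecules, in electronic energy at ωB97M-V/def2-TZVP//B3LYP-D3(BJ)/def2-SVP in the gas phase.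

One question is left. What does the whole step come to, from the two molecules to the ring of `COCC[C@H]1OCC=C[C@H]1C(C)=O`? I keep the order of levels. I begin with a -21.8 kcal/mol reaction energy between the separate, relaxed molecules of the two sides, in electronic energy at B3LYP-D3(BJ)/def2-SVP in the gas phase. Next stands a -12.1 kcal/mol reaction energy between the separate, relaxed molecules of the two sides, in electronic energy at B3LYP/def2-SVP//B3LYP-D3(BJ)/def2-SVP in the gas phase. Then I write down a -11.1 kcal/mol reaction energy between the separate, relaxed molecules of the two sides, in electronic energy at B3LYP/6-31G(d)//B3LYP-D3(BJ)/def2-SVP in the gas phase. The calculation then has a -28.1 kcal/mol reaction energy between the separate, relaxed molecules of the two sides, in electronic energy at ωB97X-D/def2-SVP//B3LYP-D3(BJ)/def2-SVP in the gas phase. After that comes a -24.8 kcal/mol reaction energy between the separate, relaxed molecules of the two sides, in electronic energy at M06-2X/6-311+G(d,p)//B3LYP-D3(BJ)/def2-SVP in the gas phase. I close with a -23.5 kcal/mol reaction energy between the separate, relaxed molecules of the two sides, in electronic energy at ωB97M-V/def2-TZVP//B3LYP-D3(BJ)/def2-SVP in the gas phase.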